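What did the forecaster have in front of it? It had the structures, the bonds that change, the level, the medium and the question. It had no number from the calculation. I write the step down as it saw it: `c1cc(S(=O)(=O)N)ccc1Nc1nc(O[C@@H](CC)C)c(cn1)[CH:11]=[O:8].C1[N:2](/[CH:4]=[CH:1]\C)[C@H]([C:3]([OH:10])=O)CC1>>C[C@H](CC)Oc1nc(Nc2ccc(cc2)S(=O)(=O)N)ncc1[C@H:11]([C@@H:1](/[CH:4]=[N+:2]1\[C@H]([C:3](=O)[O-:10])CCC1)C)[OH:8]`

In kind, the step is an addition of a proline enamine to an aldehyde.

I read the drawing. C11 carries O8 and sits on the pyrimidine ring. The double bond C4-C1 carries N2 on C4. N2 lies in a five-membered ring, and that ring bears the acid group. H10 sits on O10 of that group. Two bonds form, C11-C1 and O8-H10. One breaks, H10-O10. C4-C1 drops to a single bond. N2-C4 becomes double. C11-O8 falls to a single bond. In the product N2 carries a positive charge and O10 a negative one.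

Now its reasoning. The forecaster reasoned that the electron-poor ring would make C11 a good electrophile. The forecaster judged the enamine a strong donor. It expected the acid to activate the carbonyl. The forecaster argued that charge separation would be costly in the gas phase and would raise the barrier. Tying the two partners into one ordered ring should also cost some entropy. The forecaster then guessed a figure for the barrier.

On the proton, the forecaster reasoned that a developing alkoxide would be far more basic than a carboxylate in the gas phase. It expected O8 to pull H10 strongly. The forecaster pictured H10 closer to O8 than to O10, with H10-O10 stretched.

I commit to the calculation now. I need energies.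

The scale is gas-phase free energy (low modes after Grimme, at 298 K and 1 atm), from the two partners' complex.

A neural network potential named OrbMol v2 produced both geometries and energies.

The calculation puts the step at a 17.5 kcal/mol barrier. The blind guess of 14.0 kcal/mol for the barrier lay 3.5 kcal/mol too low. Across the whole step I note a reaction energy of 6.0 kcal/mol, between the two end minima. A single arrangement and conformer of the partners was followed, and a lower one may exist.

Next, the geometry. The bond orders are of Wiberg's kind, taken from GFN2-xTB.

I begin with the new carbon-carbon bond. The saddle point shows C11-C1 measuring 1.94 Å at the saddle, and C11-C1 with a bond order of 0.45. For comparison I write down C11-C1 measuring 1.58 Å at the path's end.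

Now the bonds around it. The enamine part has C4-C1 with a bond order of 1.34 in the transition state and N2-C4 with a bond order of 1.42. The aldehyde part has C11-O8 with a bond order of 1.40. The acid part has O10-C3 with a bond order of 1.25.

That leaves the proton, and I take the acid's side of it. I start from H10-O10 measuring 0.98 Å at the reactant end of the path. The saddle point then has H10-O10 of length 1.04 Å at the transition state. The forecast of 1.28 Å for H10-O10 proved 0.24 Å too long.

I add the two bond orders of H10 there: H10-O10 with a bond order of 0.66 and O8-H10 with a bond order of 0.18.

Last, the side of O8. The finished bond gives me O8-H10 measuring 0.99 Å at the product end of the path. I set the two bonds of H10 side by side. H10-O10 at the saddle point, 1.04 Å, is shorter than O8-H10, 1.45 Å. The blind forecast of 1.16 Å for O8-H10 at the transition state proved 0.29 Å too short. The potential was fitted to ωB97M-V in def2-TZVPD. To agree with DFT on similar steps, the energy of the saddle point was lowered by three tenths of a kcal/mol.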